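What can be read off the drawing before any energy is known? The methoxy member is `c1ccc([N-:3][N+:4]#[CH:8])cc1.CO[CH:1]=[CH2:6]>>CO[C@@H:1]1[CH:8]=[N:4][N:3](c2ccccc2)[CH2:6]1`, and the methyl member is `c1ccc([N-:3][N+:4]#[CH:8])cc1.C[CH:1]=[CH2:6]>>C[C@H:1]1[CH:8]=[N:4][N:3](c2ccccc2)[CH2:6]1`. The phenyl-bearing partner is the same in both, and the one change is the group on C1. That group stands directly on a reacting atom: in one member an oxygen is attached to C1, in the other a carbon. C1 is the atom that bonds to C8, which carries only hydrogen. The other alkene carbon, C6, is an unsubstituted methylene end, and it bonds to N3, which carries the phenyl ring. Two bonds form, C8-C1 and N3-C6. The product ring has five atoms: C1, C8, N4, N3 and C6.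

What might a change on C1 do to the barrier? The forecaster reasoned that methoxy would push electron density onto C6, and that C6 would then want C8 as its partner. It argued that joining C6 to N3 would set this polarization the wrong way round. It thought that methyl would polarize the alkene only mildly in the same direction, so that the mismatch would cost little. The forecaster concluded that the methyl member would have the lower barrier, and it guessed a size for the gap.

What follows is electronic energy at ωB97M-V/def2-TZVP on geometries from B3LYP-D3(BJ)/def2-SVP in the gas phase, with each barrier counted from the separated molecules, wherever nothing else is named. On the direction of the effect, the blind forecast that the methyl member would have the lower barrier holds: the barrier in electronic energy above the separated molecules at ωB97M-V/def2-TZVP//B3LYP-D3(BJ)/def2-SVP in the gas phase for the methyl member, 8.2 kcal/mol, is lower than that for the methoxy member, 10.8 kcal/mol. The blind forecast of 1.5 kcal/mol for the gap by which the methyl member would lie below the other, both barriers taken in electronic energy above the separated molecules at ωB97M-V/def2-TZVP//B3LYP-D3(BJ)/def2-SVP in the gas phase, came out 1.1 kcal/mol too small, which counts as a hit. What, then, is the gap when stated from the methoxy side? The barrier in electronic energy above the separated molecules at ωB97M-V/def2-TZVP//B3LYP-D3(BJ)/def2-SVP in the gas phase of the methoxy member lies 2.6 kcal/mol above that of the methyl member.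

A gap in energy alone leaves open what differs in the structures, so the transition states have to be inspected. Where on the path does each member stand? By bond order is meant the Wiberg bond order in the IAO basis, at B3LYP-D3(BJ)/def2-SVP. The transition state is early in both members. The varied group stands on C1. The bond to ask about next is C8-C1. In the optimised structures, C8-C1 at the transition state of the methyl member, 2.30 Å, is longer than that bond at the transition state of the methoxy member, 2.23 Å. And what of the other new bond, at the unsubstituted carbon? N3-C6 at the transition state of the methoxy member, 2.42 Å, is shorter than that bond at the transition state of the methyl member, 2.47 Å. Lengths say nothing yet about how the change is shared out. Does the share of each new bond differ between the members? The two members are about the same in the share of its change in bond order that C8-C1 has made and the share of its change in bond order that N3-C6 has made, all at the transition state.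

Where does the step end for each member? The reaction energy in electronic energy between the separate, relaxed molecules of the two sides at ωB97M-V/def2-TZVP//B3LYP-D3(BJ)/def2-SVP in the gas phase for the methoxy member, -63.4 kcal/mol, is higher than that for the methyl member, -67.8 kcal/mol. Does the gap between the members hang on the method? With the method of the geometries, the barrier in electronic energy above the separated molecules at B3LYP-D3(BJ)/def2-SVP in the gas phase for the methoxy member, 7.0 kcal/mol, is higher than that for the methyl member, 4.6 kcal/mol. One question remains open. Does the C8-C1 distance at the transition state go along with the barrier in this pair?

In this pair the lower barrier in electronic energy above the separated molecules at ωB97M-V/def2-TZVP//B3LYP-D3(BJ)/def2-SVP in the gas phase goes with the longer C8-C1 distance at the transition state.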